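Student: How much does the barrier of this step depend on the level of theory?

Tutor: Let's begin with what the drawing puts around the reacting atoms: `COc1ccc([C:7]#[N+:3][CH-:2][C:8](C2CC2)=[O:4])cc1>>COc1ccc(-[c:7]2[n:3][cH:2][c:8](C3CC3)[o:4]2)cc1`. On the left, C7 carries a methoxy-substituted phenyl ring and is joined to N3 by a triple bond. N3 bears a positive formal charge, and its neighbour C2 bears a negative one and a single hydrogen. C2 is bonded to C8, which carries a cyclopropyl group and is doubly bonded to O4. C7 and O4 sit at the two ends of the chain C7, N3, C2, C8, O4, so a bond between them closes a ring. The ring on the right has five atoms, and the two formal charges are gone.

The step drawn here, read from left to right, is a ring closure of a C-acyl nitrile ylide to an oxazole.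

Only one new bond is drawn: C7-O4 forms. In the same step, C8-O4 drops to a single bond, C7-N3 drops to a double bond and C2-C8 rises to a double bond.

That leaves three open questions. How high is the saddle point between these two structures? How far does that number differ from level to level? And what becomes of the reaction energy?

The level is B3LYP-D3(BJ)/def2-SVP in the gas phase, the energies are given in electronic energy and a barrier is counted from the reactant at its lowest located minimum, unless something else is named. The saddle point and the minima on both sides were optimised at B3LYP-D3(BJ)/def2-SVP, and each further level is a single point on those geometries.

Let's start with the level of the geometries, where the step costs a 1.3 kcal/mol barrier in electronic energy above the reactant at its lowest located minimum at B3LYP-D3(BJ)/def2-SVP in the gas phase. From reactant to product, the calculation has a -38.5 kcal/mol reaction energy in electronic energy between the reactant and the product, each at its lowest located minimum at B3LYP-D3(BJ)/def2-SVP in the gas phase.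

Now take B3LYP/def2-SVP, whose name differs by the missing dispersion label. There the step costs a 2.1 kcal/mol barrier in electronic energy above the reactant at its lowest located minimum at B3LYP/def2-SVP//B3LYP-D3(BJ)/def2-SVP in the gas phase. Its energy for the whole step is a -37.8 kcal/mol reaction energy in electronic energy between the reactant and the product, each at its lowest located minimum at B3LYP/def2-SVP//B3LYP-D3(BJ)/def2-SVP in the gas phase. Going from B3LYP-D3(BJ)/def2-SVP to B3LYP/def2-SVP//B3LYP-D3(BJ)/def2-SVP, in electronic energy in the gas phase, moves the barrier, counted from the reactant at its lowest located minimum, by 0.8 kcal/mol: the two values count as about the same.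

Last comes a further level, where the step costs a 1.9 kcal/mol barrier in electronic energy above the reactant at its lowest located minimum at M06-2X/6-31G(d)//B3LYP-D3(BJ)/def2-SVP in the gas phase. For reactant to product, the calculation now has a -47.6 kcal/mol reaction energy in electronic energy between the reactant and the product, each at its lowest located minimum at M06-2X/6-31G(d)//B3LYP-D3(BJ)/def2-SVP in the gas phase. Going from B3LYP-D3(BJ)/def2-SVP to M06-2X/6-31G(d)//B3LYP-D3(BJ)/def2-SVP, in electronic energy in the gas phase, moves the barrier, counted from the reactant at its lowest located minimum, by 0.6 kcal/mol: the two values count as about the same.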